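As drawn, the diene `N#C[C:3]1=[CH:2]CC[CH:7]=[CH:9]1` carries a cyano group on C3, next to the terminus C2, while the other terminus, C7, bears only hydrogen and a ring methylene. Both termini belong to a six-membered ring. In the partner `O=C[CH:5]=[CH2:4]` the aldehyde group sits on C5, and C4 is an unsubstituted methylene end. Two bonds form, C2-C4 and C7-C5. C2-C3 drops to a single bond, as does C9-C7. C3-C9 rises to a double bond, and C4-C5 drops to a single bond. The product `N#CC1=C[C@H]2CC[C@@H]1C[C@@H]2C=O` is bicyclic. At the saddle point the reacting atoms form a ring of six atoms, and the path treated is the exo one with s-cis acrolein.

The forecaster reasoned that the ring locks the diene in its reactive arrangement, so that no conformational price should be paid. It reasoned further that cyano and aldehyde groups both pull electron density away, so that the pair would lack the polarisation that eases a cycloaddition. The exo, s-cis path was expected to lie above the best alternative. For the reaction energy the forecaster argued that trading two pi bonds for two sigma bonds should release much energy, and that the bicyclic frame and the supposedly lost conjugation of the cyano group would take some of it back, but it was mistaken about the cyano group, which is still conjugated in the product, with the C3-C9 double bond.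

A convention comes before any energy: barriers are counted from the separated molecules; unless something else is named they are given in electronic energy, in the gas phase, at ωB97M-V/def2-TZVP//B3LYP-D3(BJ)/def2-SVP. For the saddle point the calculation finds a barrier of 18.0 kcal/mol in electronic energy above the separated molecules at ωB97M-V/def2-TZVP//B3LYP-D3(BJ)/def2-SVP in the gas phase. On the height of this climb, the blind forecast of 23.0 kcal/mol for the barrier in electronic energy above the separated molecules at ωB97M-V/def2-TZVP//B3LYP-D3(BJ)/def2-SVP in the gas phase came out 5.0 kcal/mol too high. Product and reactants are linked by a reaction energy in electronic energy between the separate, relaxed molecules of the two sides at ωB97M-V/def2-TZVP//B3LYP-D3(BJ)/def2-SVP in the gas phase that comes to -38.1 kcal/mol. The blind forecast of -30.0 kcal/mol for the reaction energy in electronic energy between the separate, relaxed molecules of the two sides at ωB97M-V/def2-TZVP//B3LYP-D3(BJ)/def2-SVP in the gas phase came out 8.1 kcal/mol too high.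

The starting point of the count is the next variable. Taking the associated pair as zero, the same saddle point has a barrier of 22.0 kcal/mol in electronic energy above the complex of the two partners at ωB97M-V/def2-TZVP//B3LYP-D3(BJ)/def2-SVP in the gas phase. At the level of the geometry itself, counted from the complex of the two partners the barrier in electronic energy at B3LYP-D3(BJ)/def2-SVP in the gas phase is 6.5 kcal/mol higher than counted from the separated molecules. Keep basis-set superposition in mind: with a double-zeta basis, partners that sit close use each other's basis functions, so the complex and the saddle point both come out a few kcal/mol too low relative to the separated molecules.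

Then the level of theory: with the saddle point and the minima on both sides kept as optimised at B3LYP-D3(BJ)/def2-SVP, the barrier in electronic energy above the separated molecules in the gas phase comes to 9.3 kcal/mol at B3LYP-D3(BJ)/def2-SVP, 15.0 kcal/mol at M06-2X/6-311+G(d,p), 16.8 kcal/mol at ωB97X-D/6-311+G(d,p) and 18.0 kcal/mol at ωB97M-V/def2-TZVP. Set against the geometry's own level, going from B3LYP-D3(BJ)/def2-SVP to M06-2X/6-311+G(d,p)//B3LYP-D3(BJ)/def2-SVP, in electronic energy in the gas phase, raises the barrier, counted from the separated molecules, by 5.7 kcal/mol, and going from B3LYP-D3(BJ)/def2-SVP to ωB97X-D/6-311+G(d,p)//B3LYP-D3(BJ)/def2-SVP, in electronic energy in the gas phase, raises the barrier, counted from the separated molecules, by 7.6 kcal/mol.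

The medium remains. For toluene, going from the gas phase to a conductor-like polarizable continuum model of toluene at B3LYP-D3(BJ)/def2-SVP, in electronic energy, moves the barrier, counted from the separated molecules, by 0.6 kcal/mol, which counts as about the same, whereas going from the gas phase to the SMD (solvation model based on density) continuum model of toluene at B3LYP-D3(BJ)/def2-SVP, in electronic energy, raises the barrier, counted from the separated molecules, by 1.4 kcal/mol. For acetonitrile, going from the gas phase to a conductor-like polarizable continuum model of acetonitrile at B3LYP-D3(BJ)/def2-SVP, in electronic energy, raises the barrier, counted from the separated molecules, by 1.2 kcal/mol, and going from the gas phase to the SMD (solvation model based on density) continuum model of acetonitrile at B3LYP-D3(BJ)/def2-SVP, in electronic energy, raises the barrier, counted from the separated molecules, by 1.4 kcal/mol.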